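Two bonds have to be made in `CC[C:8](C(=O)OC)=[N+:1]=[N-:4].Br[C:3]#[CH:9]>>CC[C@:8]1(C(=O)OC)[N:1]=[N:4][C:3](Br)=[CH:9]1`: C8-C9 and N4-C3. C8 is the diazo carbon, bearing the ethyl group and the methyl ester group, and C3 bears the bromine. C8-N1 drops to a single bond. C9-C3, a triple bond in `[CH:9]#[C:3]Br`, is a double bond in the product. The atoms C8, N1, N4, C3 and C9 close a ring of five atoms. As drawn, from left to right, this step is a 1,3-dipolar cycloaddition of a diazo compound to an alkyne. How high is the barrier of this step? Which kind of energy carries that number, and from which point is it counted?

Barriers are counted from the separated molecules; unless something else is named they are given in electronic energy, in the gas phase, at ωB97M-V/def2-TZVP//B3LYP-D3(BJ)/def2-SVP. Under that convention the calculation finds a barrier of 16.3 kcal/mol at ωB97M-V/def2-TZVP//B3LYP-D3(BJ)/def2-SVP in the gas phase, in electronic energy, above the separated molecules. What does zero-point energy do to this figure? The saddle point then carries a barrier of 16.9 kcal/mol at ωB97M-V/def2-TZVP//B3LYP-D3(BJ)/def2-SVP in the gas phase, in electronic energy with zero-point energy, above the separated molecules. The enthalpy of activation is the difference in enthalpy between the transition state and the reactants, the heat taken up at constant pressure on reaching the saddle point. For this step the figure is a barrier of 16.4 kcal/mol at ωB97M-V/def2-TZVP//B3LYP-D3(BJ)/def2-SVP in the gas phase, in enthalpy, above the separated molecules. Free energy comes in several variants, which differ in the treatment of low modes and in the standard state. The harmonic form comes to a barrier of 28.1 kcal/mol at ωB97M-V/def2-TZVP//B3LYP-D3(BJ)/def2-SVP in the gas phase, in free energy (harmonic, 1 atm), above the separated molecules. With the low modes treated differently, the calculation has a barrier of 28.6 kcal/mol at ωB97M-V/def2-TZVP//B3LYP-D3(BJ)/def2-SVP in the gas phase, in free energy (low modes after Grimme, 1 atm), above the separated molecules. The other standard state leaves a barrier of 26.2 kcal/mol at ωB97M-V/def2-TZVP//B3LYP-D3(BJ)/def2-SVP in the gas phase, in free energy (harmonic, 1 M), above the separated molecules and a barrier of 26.7 kcal/mol at ωB97M-V/def2-TZVP//B3LYP-D3(BJ)/def2-SVP in the gas phase, in free energy (low modes after Grimme, 1 M), above the separated molecules.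

All these figures start from the separated molecules. The two partners also form a complex at the reactant end of the path, and that minimum is a second place to start the count. From this zero the step has a barrier of 20.8 kcal/mol at ωB97M-V/def2-TZVP//B3LYP-D3(BJ)/def2-SVP in the gas phase, in electronic energy, above the complex of the two partners. The same zero gives a barrier of 22.1 kcal/mol at ωB97M-V/def2-TZVP//B3LYP-D3(BJ)/def2-SVP in the gas phase, in free energy (low modes after Grimme, 1 atm), above the complex of the two partners.

Where does the step lead? It ends with a -43.1 kcal/mol reaction energy at B3LYP-D3(BJ)/def2-SVP in the gas phase, in electronic energy, between the minima at the two ends of the path. It also shows a -48.4 kcal/mol reaction energy at ωB97M-V/def2-TZVP//B3LYP-D3(BJ)/def2-SVP in the gas phase, in electronic energy, between the minima at the two ends of the path.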